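What would a forecaster think first on seeing these two structures? The reaction as drawn is `CO/[CH:1]=[CH:3]/[C:5](F)=[CH:4]\[CH3:8]>>CO[CH2:1]/[CH:3]=[C:5](/F)[CH:4]=[CH2:8]`.

The step drawn here, read from left to right, is a [1,5]-sigmatropic hydrogen shift.

What can be read off the drawing? The reactant is a chain of five carbons in the order C1, C3, C5, C4, C8, with a methyl end at C8 and the methoxy group on C1. The fluorine stands on C5 on both sides. H8 sits on C8 in the reactant and on C1 in the product, so H8-C8 breaks and H8-C1 forms. The double bonds move as well. C3-C1 drops to a single bond and C4-C5 drops to a single bond, while C5-C3 rises to a double bond and C8-C4 rises to a double bond. The product therefore has a methylene end at C8, and its methoxy group sits on a saturated carbon.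

How high should the barrier be? The forecaster reasoned that the oxygen lone pair should be conjugated with the pi system in the reactant alone. It expected the reactant to be the more stabilized isomer and the step to run slightly uphill. The forecaster argued that the methoxy group on the accepting carbon C1 should act as a pi donor. It expected that donor to stabilize the cyclic transition state and pull the barrier down slightly. The fluorine on C5 was expected to act mainly inductively and to have little effect. The uphill character of the step should push the barrier up by a comparable amount. The forecaster concluded that the barrier should stay close to the value for the unsubstituted parent.

What should the transition state look like? The forecaster pictured a nearly symmetric ring with the hydrogen shared between C8 and C1. It reasoned that a slightly uphill step should displace the transition state a little toward the product, so the forming bond to C1 should be somewhat shorter than the breaking bond to C8. The forecaster judged the two lengths so close that the position should count as central.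

Where do the two ends of the path stand in energy? What follows is electronic energy at ωB97M-V/def2-TZVP on geometries from B3LYP-D3(BJ)/def2-SVP in the gas phase, with each barrier counted from the minimum at the reactant end of the path, wherever nothing else is named. The calculation finds a reaction energy of 8.1 kcal/mol between the minima at the two ends of the path, in electronic energy at ωB97M-V/def2-TZVP//B3LYP-D3(BJ)/def2-SVP in the gas phase.

How high is the barrier itself? Five levels were applied to the same geometries. On the geometries optimised at B3LYP-D3(BJ)/def2-SVP, the saddle point's and those of the minima on both sides, the barrier in electronic energy above the minimum at the reactant end of the path in the gas phase comes to 38.5 kcal/mol at B3LYP-D3(BJ)/def2-SVP, 42.5 kcal/mol at M06-2X/6-31G(d), 42.5 kcal/mol at M06-2X/def2-TZVP, 37.7 kcal/mol at PBE0-D3(BJ)/def2-TZVP and 42.5 kcal/mol at ωB97M-V/def2-TZVP. The blind forecast of 36.0 kcal/mol for the barrier in electronic energy above the minimum at the reactant end of the path at ωB97M-V/def2-TZVP//B3LYP-D3(BJ)/def2-SVP in the gas phase came out 6.5 kcal/mol too low.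

Does the surrounding medium move that barrier? Going from the gas phase to the SMD (solvation model based on density) continuum model of acetonitrile at B3LYP-D3(BJ)/def2-SVP, in electronic energy, moves the barrier, counted from the reactant at its lowest located minimum, by 0.1 kcal/mol: the two values count as about the same. Going from the gas phase to the SMD (solvation model based on density) continuum model of toluene at B3LYP-D3(BJ)/def2-SVP, in electronic energy, moves the barrier, counted from the reactant at its lowest located minimum, by 0.2 kcal/mol: the two values count as about the same.

What are the distances to the migrating hydrogen? The bond that breaks starts from an H8-C8 distance of 1.10 Å at the reactant end of the path, and the saddle point has an H8-C8 distance of 1.46 Å at the transition state. The forecast of 1.46 Å for H8-C8 came out exactly right, which counts as a hit. The bond that forms appears in the optimised saddle point with an H8-C1 distance of 1.41 Å, and the path ends with an H8-C1 distance of 1.11 Å at the product end of the path. The blind forecast of 1.41 Å for H8-C1 at the transition state came out exactly right, which counts as a hit. H8-C8 at the transition state, 1.46 Å, is longer than H8-C1, 1.41 Å.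

What happens to the charges on the three atoms that exchange the hydrogen? Charges are IAO charges and bond orders are Wiberg bond orders in the IAO basis, at B3LYP-D3(BJ)/def2-SVP. The migrating hydrogen carries 0.13 e on H8 at the reactant end of the path and 0.11 e on H8 at the transition state. The carbon that gives it up carries -0.38 e on C8 at the reactant end of the path and -0.32 e on C8 at the transition state. The carbon that receives it carries 0.08 e on C1 at the reactant end of the path and 0.02 e on C1 at the transition state.

How far have the bonds come at the saddle point? Along the path the bonds change in one stage. The two bonds to the hydrogen appear as H8-C1 with a bond order of 0.47 at the transition state and H8-C8 with a bond order of 0.44. Along the carbon chain the saddle point has C8-C4 with a bond order of 1.40 and C5-C3 with a bond order of 1.44. The other two chain bonds stand at C4-C5 with a bond order of 1.39 and C3-C1 with a bond order of 1.28. H8-C1 has covered 51% of the way to its product bond order, and H8-C8 has covered 54% of the way to its product bond order. The two forming and breaking bonds have made 53% of their change in bond order on average. The blind forecast that the transition state would be central holds: the saddle point is central.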